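I start with the ring of five reacting atoms at the saddle point, and I read it off the reaction as drawn: `CC(C)/[CH:1]=[S+:4]/[O-:3].C[C:7]#[C:8]C1OCCO1>>CC(C)[C@@H:1]1[S:4][O:3][C:8](C2OCCO2)=[C:7]1C`. The step drawn here, read from left to right, is a 1,3-dipolar cycloaddition of a sulfine (a thiocarbonyl oxide) to an alkyne.

Now the atoms, one at a time. C1 is the carbon of the sulfine, with one hydrogen and the isopropyl group on it. S4 is bonded to C1, and O3 is bonded to S4. C7 carries the methyl group. C8 carries the ring with two oxygens. I walk round the five: C1, S4, O3, C8, C7, and back to C1. Two bonds form: C1-C7 and O3-C8. C1-S4 drops to a single bond. C7-C8 is drawn triple on the left and double on the right. On the left S4 bears a formal plus and O3 a formal minus; on the right both are neutral. C1 holds four different groups in the product, so it is a stereocentre there.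

That settles the drawing. Now the energy. The saddle point and the minima on both sides were optimised at B3LYP-D3(BJ)/def2-SVP in gas phase. Every other level I use is a single point on those geometries. Two questions stand open. How high is the barrier at each level? How far does each level shift it from the number at the geometry's own level?

I fix the convention now: energies are given in electronic energy at B3LYP-D3(BJ)/def2-SVP in the gas phase, unless something else is named, and a barrier is counted from the separated molecules. The climb comes first, and the calculation gives a barrier in electronic energy above the separated molecules at B3LYP-D3(BJ)/def2-SVP in the gas phase that comes to 11.7 kcal/mol. Then I look across the whole arrow, reactants to product, and I note a -66.3 kcal/mol reaction energy in electronic energy between the separate, relaxed molecules of the two sides at B3LYP-D3(BJ)/def2-SVP in the gas phase.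

I take the levels by name. First a new functional, with the basis set kept. What barrier does this single point carry? I get a barrier in electronic energy above the separated molecules at PBE0-D3(BJ)/def2-SVP//B3LYP-D3(BJ)/def2-SVP in the gas phase that comes to 11.8 kcal/mol. And the reaction energy? I write down a -73.2 kcal/mol reaction energy in electronic energy between the separate, relaxed molecules of the two sides at PBE0-D3(BJ)/def2-SVP//B3LYP-D3(BJ)/def2-SVP in the gas phase. Set against B3LYP-D3(BJ)/def2-SVP, PBE0-D3(BJ)/def2-SVP//B3LYP-D3(BJ)/def2-SVP moves the barrier, counted from the separated molecules, by 0.0 kcal/mol, which counts as about the same, both in electronic energy in the gas phase.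

Next, functional and basis set are both new. Same two questions. The barrier comes out as a barrier in electronic energy above the separated molecules at M06-2X/6-31G(d)//B3LYP-D3(BJ)/def2-SVP in the gas phase that comes to 15.4 kcal/mol. For the two sides I note a -69.5 kcal/mol reaction energy in electronic energy between the separate, relaxed molecules of the two sides at M06-2X/6-31G(d)//B3LYP-D3(BJ)/def2-SVP in the gas phase. Set against B3LYP-D3(BJ)/def2-SVP, M06-2X/6-31G(d)//B3LYP-D3(BJ)/def2-SVP raises the barrier, counted from the separated molecules, by 3.7 kcal/mol, both in electronic energy in the gas phase.

The final one has its own functional and its own basis set. Here I read a barrier in electronic energy above the separated molecules at ωB97X-D/6-311+G(d,p)//B3LYP-D3(BJ)/def2-SVP in the gas phase that comes to 19.8 kcal/mol. Across the arrow I have a -61.0 kcal/mol reaction energy in electronic energy between the separate, relaxed molecules of the two sides at ωB97X-D/6-311+G(d,p)//B3LYP-D3(BJ)/def2-SVP in the gas phase. Set against B3LYP-D3(BJ)/def2-SVP, ωB97X-D/6-311+G(d,p)//B3LYP-D3(BJ)/def2-SVP raises the barrier, counted from the separated molecules, by 8.1 kcal/mol, both in electronic energy in the gas phase. Outside that comparison, ωB97M-V/def2-TZVP, which benchmarks usually find more accurate, gives this step a barrier of 22.2 kcal/mol and a reaction energy of -53.3 kcal/mol on the same geometries.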